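`C[C:9](C[C:2](O)=[O:4])=[C:1](N)N`

C2-C9 and C1-O4 have to be made, and C1-C9 and C2-O4 have to give up their double bonds, in `C[C:9](C[C:2](O)=[O:4])=[C:1](N)N>>C[C:9]12C[C:2]1(O)[O:4][C:1]2(N)N`: what is this step, and what barrier does it have? A carbon-carbon bond forms, a carbon-oxygen bond forms, a carbon-carbon double bond becomes a single bond and a carbon-oxygen double bond becomes a single bond: this step and the other members of its class, steps that start from one molecule, taken from a public data set and computed anew, share this pattern of bonds. For the class it counts which bonds change and which of them share an atom, nothing else in the molecule; no member has more than 9 non-hydrogen atoms. The reactant is a single open-chain carboxylic acid. C1 carries two amino groups and is double-bonded to C9, which carries a methyl group and a methylene group. That methylene group links C9 to C2, the acid carbon, which carries a hydroxyl group and the carbonyl oxygen O4. The two double bonds, C1-C9 and C2-O4, therefore stand in one chain with one methylene carbon between them, C1 and O4 at its two ends. C2-C9 joins the two atoms on either side of the methylene carbon, and C1-O4 joins the two end atoms. The product is bicyclic: the new C2-C9 bond is shared by a three-membered ring, closed through the methylene carbon, and a four-membered ring of C1, C9, C2 and O4. C1 now bears O4 and both amino groups, C2 bears O4 and the hydroxyl group, and C9 bears the methyl group, with four single bonds at each of these carbons. Barriers from the minimum at the reactant end of the path, in electronic energy, in the gas phase, on geometries optimised at B3LYP-D3(BJ)/def2-SVP. The barrier of this step: 57.4 kcal/mol at B3LYP/def2-SVP; 57.1 kcal/mol at B3LYP-D3(BJ)/def2-SVP; the move, -0.3 kcal/mol. The 118 steps of its class computed alike show -0.4 kcal/mol in the median for that change, eight of ten between -0.9 kcal/mol and +0.4 kcal/mol: this step lies inside that span. The class's median move, -0.4 kcal/mol, is small: what counts on a next step of this class computed alike is the allowance: the barrier at B3LYP/def2-SVP with the median added came within 0.8 kcal/mol of the barrier at B3LYP-D3(BJ)/def2-SVP in eight of ten or more of these steps. Left as it stands, this step's 57.4 kcal/mol at B3LYP/def2-SVP lies 0.3 kcal/mol from its barrier at B3LYP-D3(BJ)/def2-SVP; with the median added the sum reads 57.0 kcal/mol and misses by 0.1 kcal/mol: within the allowance. This step is one of the 118 steps counted.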